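`CC(C)O/[CH:6]=[CH:8]\[CH2:2][O:7][C:3]#[N:1]>>CC(C)O[C@@H:6]([CH:8]=[CH2:2])[N:1]=[C:3]=[O:7]`

`Fc1c(F)c(F)c(/[CH:6]=[CH:8]\[CH2:2][O:7][C:3]#[N:1])c(F)c1F>>Fc1c(F)c(F)c([C@H:6]([N:1]=[C:3]=[O:7])[CH:8]=[CH2:2])c(F)c1F`

Each of the two reactions drawn here, read from left to right, is a [3,3]-sigmatropic rearrangement of an allylic cyanate or thiocyanate to an isocyanate or isothiocyanate.

Both reactions run on one unchanged chain of six atoms. C2 is a methylene carbon bonded to C8, C8 is doubly bonded to C6, and C2 also carries the cyanate group, in which O7 is bonded to C3 and C3 is triple-bonded to N1. These six atoms are the reacting atoms, and in the transition state of each member they form a ring of six atoms. In one step the N1-C6 bond forms and the O7-C2 bond breaks. C2-C8 rises to a double bond, C8-C6 drops to a single bond and C3-O7 rises to a double bond. N1-C3, a triple bond in the reactant, is a double bond in the product. The one group that is changed sits on C6, an atom that gains a bond. In the isopropoxy member it is an isopropoxy group, attached to C6 through its oxygen. In the pentafluorophenyl member it is a benzene ring attached to C6 through one ring carbon, with fluorine on each of the other five. Each product is an isocyanate with N1 on C6. C6 is now a stereocentre that bears N1, a hydrogen, the changed group and C8, and C8 is doubly bonded to the methylene end C2.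

Each structure is the one optimised in the gas phase, with the solvent model added by a single-point calculation; all barriers here are electronic energies from one level, B3LYP-D3(BJ)/def2-SVP; two barriers that lie 1.0 kcal/mol or less apart count as too close to call; the two barriers have the same kind of zero: the reactant at its lowest located minimum.

In the gas phase the calculation gives 9.3 kcal/mol for the isopropoxy member and 16.6 kcal/mol for the pentafluorophenyl member: the isopropoxy member has the lower barrier, by 7.3 kcal/mol.

In a conductor-like polarizable continuum model of toluene one finds a barrier of 7.5 kcal/mol for the isopropoxy member and of 16.2 kcal/mol for the pentafluorophenyl member; between the two lies a gap of 8.7 kcal/mol, the isopropoxy member being the lower.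

From the gas phase to the conductor-like model of toluene the isopropoxy member's barrier moves by -1.8 kcal/mol and the pentafluorophenyl member's by -0.4 kcal/mol; the gap, the pentafluorophenyl member's barrier less the isopropoxy member's, goes from +7.3 kcal/mol to +8.7 kcal/mol: a move of 1.4 kcal/mol.

With 212 pairs of 155 reactions of this class counted, by size, the median move is 0.6 kcal/mol for a barrier and 0.4 kcal/mol for a gap, and eight gaps of ten move by 1.0 kcal/mol or less; 144 of the pairs have a gap that is called in the gas phase: in the conductor-like model of toluene the order is kept in 140 of these, turned round in none and too close to call in 4; this pair is one of those counted.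

When a further pair of the class is taken up, the gap in the conductor-like model of toluene is estimated as the gap in the gas phase, plus or minus 1.0 kcal/mol in eight cases of ten; a barrier by itself moves by 0.6 kcal/mol in the median, more than a gap (0.4 kcal/mol) but less than twice as far; none of these numbers says how accurate the continuum model is.

This pair's gap moves by 1.4 kcal/mol, beyond the allowance of 1.0 kcal/mol; the order of the two holds, with the isopropoxy member the lower in the gas phase as in the conductor-like model of toluene.

How often such an estimate holds was counted on some computed cases of the class; for further cases it may hold less often.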